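Question: what happens to the atoms in the step `C[N:4](C)[CH:1](C)C.C[C:5](N)=[O:3]>>C[C@@:5](N)([O:3][CH:1](C)C)[N:4](C)C`, and what barrier does the calculation give for it?

The bonds to make are N4-C5 and C1-O3, the bond to break is C1-N4, and C5-O3 drops to a single bond. Steps of two public data sets, computed anew, with the same pattern of forming, breaking and order-changing bonds between the same elements make up its class.

The amine `C[CH:1](C)[N:4](C)C` is a tertiary amine. Its nitrogen, N4, carries two methyl groups and an isopropyl group, which is attached through C1. Besides N4, C1 bears two methyl groups and one hydrogen. The partner `C[C:5](N)=[O:3]` is acetamide. Its carbonyl carbon, C5, carries a methyl group and an amino group and is double-bonded to the oxygen O3. All the species are drawn with no formal charges.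

Two molecules enter the step and one molecule leaves it. The amine is split at C1-N4, and its two parts add across the carbon-oxygen double bond of the amide: the isopropyl group goes to O3, and the dimethylamino group, with N4 as its nitrogen, goes to C5. The two methyl groups on N4, the methyl group on C5 and the two methyl groups on C1 stay in place, and so do the hydrogens of the amino group. At the saddle point, the reacting atoms C1, N4, C5 and O3 form a ring of four atoms.

In the product `C[CH:1](C)[O:3][C@@:5](C)(N)[N:4](C)C`, C5 has four single bonds, to its methyl group, its amino group, N4 and O3, and it is drawn as a stereocentre. O3 is now an ether-type oxygen between C5 and C1.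

Barriers from the separated molecules, in electronic energy, in the gas phase, on geometries optimised at B3LYP-D3(BJ)/def2-SVP. -9.1 kcal/mol: by so much this step's barrier moves from B3LYP/def2-SVP, 79.4 kcal/mol, to B3LYP-D3(BJ)/def2-SVP, 70.3 kcal/mol. That move has a median of -5.4 kcal/mol in its class (121 steps computed alike) and runs from -7.3 kcal/mol to -4.1 kcal/mol in eight of ten: this step lies under the lower end of that span. A next step of this class computed alike: its barrier at B3LYP/def2-SVP plus the class's median, give or take 1.9 kcal/mol, is what to expect at B3LYP-D3(BJ)/def2-SVP: it held in eight of ten or more of these steps. For this step the sum is 74.0 kcal/mol and the barrier at B3LYP-D3(BJ)/def2-SVP 70.3 kcal/mol: 3.7 kcal/mol apart, outside the allowance; with nothing added the two barriers lie 9.1 kcal/mol apart; this step is one of the 121 steps counted.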